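The reaction `CC[N+:6](=[CH2:7])[O-:1].C[C:9](C)=[CH:2]C(F)(F)F>>CC[N:6]1[CH2:7][C:9](C)(C)[C@@H:2](C(F)(F)F)[O:1]1` can be read first for what sits on each reacting atom. C7 is a bare methylene end, joined by a double bond to N6, and N6 also carries the ethyl group and O1. On the other partner, C9 bears two methyl groups, while C2 bears one hydrogen and the trifluoromethyl group. The step drawn here, read from left to right, is a 1,3-dipolar cycloaddition of a nitrone to an alkene. C7-C9 and O1-C2 form in this step, and C7-N6 and C9-C2 each drop to a single bond. The product `CCN1CC(C)(C)[C@@H](C(F)(F)F)O1` holds a five-membered ring.

The forecaster reasoned that the trifluoromethyl group on C2 would pull electron density out of the double bond and favour attack by the nitrone carbon, but it was probably mistaken about which end is favoured, since a nitrone's nucleophilic end is the oxygen. It reasoned that the two methyl groups on C9 would make the new bond to that carbon costly, and it expected a barrier above that of a simple terminal alkene. The forecaster argued that two sigma bonds replacing two pi bonds should release energy, and it expected the substituents to trim that release.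

Unless the sentence names something else, read every energy as electronic energy at ωB97M-V/def2-TZVP on geometries from B3LYP-D3(BJ)/def2-SVP in the gas phase and every barrier as measured from the separated molecules. The calculation gives a barrier of 14.7 kcal/mol above the separated molecules, in electronic energy at ωB97M-V/def2-TZVP//B3LYP-D3(BJ)/def2-SVP in the gas phase. The blind forecast of 19.0 kcal/mol for the barrier in electronic energy above the separated molecules at ωB97M-V/def2-TZVP//B3LYP-D3(BJ)/def2-SVP in the gas phase was 4.3 kcal/mol too high.

Zero-point energy comes next, and the step then shows a barrier of 16.4 kcal/mol above the separated molecules, in electronic energy with zero-point energy at ωB97M-V/def2-TZVP//B3LYP-D3(BJ)/def2-SVP in the gas phase. Enthalpy brings a barrier of 15.6 kcal/mol above the separated molecules, in enthalpy at ωB97M-V/def2-TZVP//B3LYP-D3(BJ)/def2-SVP in the gas phase. The free energy of activation is the free-energy difference between the saddle point and the separated reactants at a stated temperature and standard state, the quantity that enters a rate constant. For this step the saddle point stands at a barrier of 30.5 kcal/mol above the separated molecules, in free energy (harmonic, 1 atm) at ωB97M-V/def2-TZVP//B3LYP-D3(BJ)/def2-SVP in the gas phase. Treating the low modes after Grimme gives a barrier of 30.6 kcal/mol above the separated molecules, in free energy (low modes after Grimme, 1 atm) at ωB97M-V/def2-TZVP//B3LYP-D3(BJ)/def2-SVP in the gas phase. In the harmonic treatment, the change of standard state brings a barrier of 28.6 kcal/mol above the separated molecules, in free energy (harmonic, 1 M) at ωB97M-V/def2-TZVP//B3LYP-D3(BJ)/def2-SVP in the gas phase. With the low modes after Grimme, that same change brings a barrier of 28.8 kcal/mol above the separated molecules, in free energy (low modes after Grimme, 1 M) at ωB97M-V/def2-TZVP//B3LYP-D3(BJ)/def2-SVP in the gas phase.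

The electronic method is the next thing to vary. Level after level on the same structures (the saddle point and the minima on both sides, from B3LYP-D3(BJ)/def2-SVP), the barrier in electronic energy above the separated molecules in the gas phase reads 8.4 kcal/mol at B3LYP-D3(BJ)/def2-SVP, 15.4 kcal/mol at B3LYP-D3(BJ)/def2-TZVP, 15.8 kcal/mol at M06-2X/def2-TZVP, 17.0 kcal/mol at ωB97X-D/def2-TZVP and 14.7 kcal/mol at ωB97M-V/def2-TZVP. A change of basis set alone comes first: from B3LYP-D3(BJ)/def2-SVP to B3LYP-D3(BJ)/def2-TZVP//B3LYP-D3(BJ)/def2-SVP the barrier, counted from the separated molecules, rises by 7.0 kcal/mol; both barriers are in electronic energy in the gas phase. With a change of functional as well, from B3LYP-D3(BJ)/def2-SVP to M06-2X/def2-TZVP//B3LYP-D3(BJ)/def2-SVP the barrier, counted from the separated molecules, rises by 7.4 kcal/mol; both barriers are in electronic energy in the gas phase. Likewise, from B3LYP-D3(BJ)/def2-SVP to ωB97X-D/def2-TZVP//B3LYP-D3(BJ)/def2-SVP the barrier, counted from the separated molecules, rises by 8.6 kcal/mol; both barriers are in electronic energy in the gas phase.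

Solvent models enter last. At B3LYP-D3(BJ)/def2-SVP, in electronic energy, a conductor-like polarizable continuum model of acetonitrile in place of the gas phase raises the barrier, counted from the separated molecules, by 2.4 kcal/mol, and at B3LYP-D3(BJ)/def2-SVP, in electronic energy, the SMD (solvation model based on density) continuum model of acetonitrile in place of the gas phase raises the barrier, counted from the separated molecules, by 1.8 kcal/mol. For the other solvent, at B3LYP-D3(BJ)/def2-SVP, in electronic energy, a conductor-like polarizable continuum model of toluene in place of the gas phase raises the barrier, counted from the separated molecules, by 1.4 kcal/mol, and at B3LYP-D3(BJ)/def2-SVP, in electronic energy, the SMD (solvation model based on density) continuum model of toluene in place of the gas phase raises the barrier, counted from the separated molecules, by 1.6 kcal/mol.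

The step leads on to the product. The geometry's own level gives a -20.7 kcal/mol reaction energy between the minima at the two ends of the path, in electronic energy at B3LYP-D3(BJ)/def2-SVP in the gas phase. The path ends with a -28.1 kcal/mol reaction energy between the minima at the two ends of the path, in electronic energy at ωB97M-V/def2-TZVP//B3LYP-D3(BJ)/def2-SVP in the gas phase. The two sides show a -32.5 kcal/mol reaction energy between the separate, relaxed molecules of the two sides, in electronic energy at ωB97M-V/def2-TZVP//B3LYP-D3(BJ)/def2-SVP in the gas phase. The blind forecast of -30.0 kcal/mol for the reaction energy in electronic energy between the separate, relaxed molecules of the two sides at ωB97M-V/def2-TZVP//B3LYP-D3(BJ)/def2-SVP in the gas phase was 2.5 kcal/mol too high.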